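`O=c1o[cH:9][cH:8][cH:4][c:3]1F.CO[C:5]#[C:2]C>>CO[C:5]1=[C:2](C)[C@:3]2(F)C(=O)O[C@H:9]1[CH:8]=[CH:4]2`

`O=c1o[cH:9][cH:8][cH:4][c:3]1F.CS[C:5]#[C:2]C>>CS[C:5]1=[C:2](C)[C@:3]2(F)C(=O)O[C@H:9]1[CH:8]=[CH:4]2`

The two reactions shown share their class: either one, taken from left to right as drawn, is a Diels-Alder reaction of a 2-pyrone with an alkyne.

The methoxy member and the methylthio member share their pyrone: on the left-hand side of each stands the same ring, with fluorine on C3, hydrogens on C4, C8 and C9, and a carbonyl carbon between C3 and the ring oxygen. Beside it stands an alkyne, C2 to C5, with a methyl group on C2. On the right-hand side of each stands a single bicyclic molecule. Two new bonds join the partners there: C3-C2 forms and C9-C5 forms, and these close a six-membered carbon ring of C2, C3, C4, C8, C9 and C5. The ester link now spans C3 and C9 as a bridge. Inside the former pyrone, C3-C4 and C8-C9 drop to single bonds, and C4-C8 rises to a double bond. C2-C5 is a triple bond on the left and a double bond on the right. No bond is gone from either drawing. The one changed group is the group on C5: in the methoxy member an oxygen joins its methyl to C5, in the methylthio member a sulfur does. On both sides that group sits on C5, itself an atom whose bonds change.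

A reaction energy is, for both members, the difference between the separate, relaxed molecules of the two sides, left-hand side subtracted from right-hand side; what is compared throughout is the electronic reaction energy in the gas phase; structures are not part of the comparison: reactants and products are those optimised at B3LYP-D3(BJ)/def2-SVP for both levels; lower means further towards the negative; at 1.0 kcal/mol or less apart, two reaction energies are too close to call.

Taken at B3LYP/def2-SVP, the reaction energy is -34.4 kcal/mol in the methoxy member's case and -28.4 kcal/mol in the methylthio member's; the difference comes to 6.0 kcal/mol, and the lower value belongs to the methoxy member.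

At B3LYP-D3(BJ)/def2-SVP, -43.7 kcal/mol is computed as the reaction energy of the methoxy member, -38.8 kcal/mol as that of the methylthio member: a difference of 4.9 kcal/mol, and the methoxy member lies lower.

Subtracting the methoxy member's reaction energy from the methylthio member's gives the energy of a formal exchange: the methylthio member's reaction forwards, the methoxy member's backwards.

The methoxy member's reaction energy shifts by -9.3 kcal/mol between B3LYP/def2-SVP and B3LYP-D3(BJ)/def2-SVP; the methylthio member's shifts by -10.4 kcal/mol; the difference between the two changes by 1.1 kcal/mol, from +6.0 kcal/mol to +4.9 kcal/mol.

For this class the count runs over 533 pairs, which draw on 315 reactions: this change of level shifts a reaction energy by 8.9 kcal/mol and the difference within a pair by 1.1 kcal/mol, median sizes; in eight pairs out of ten the difference changes by at most 2.3 kcal/mol; ranking is possible at B3LYP/def2-SVP for 419 pairs: at B3LYP-D3(BJ)/def2-SVP the ranking comes out the same in 364, opposite in 4, too close to call in 51; this pair is part of that count.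

For a pair of the class that was not counted, the difference at B3LYP-D3(BJ)/def2-SVP can be put equal to the one at B3LYP/def2-SVP, a rule that is off by 2.3 kcal/mol or less eight times out of ten; the ranking is kept in 364 of 419 ranked pairs; the 1.1 kcal/mol of a difference compares with 8.9 kcal/mol for a reaction energy on its own: at least double; the accuracy of either level is not what these counts test.

For this pair the rule is off by 1.1 kcal/mol, a miss within the 2.3 kcal/mol that covers eight pairs in ten; the methoxy member stays the lower member, at B3LYP/def2-SVP and at B3LYP-D3(BJ)/def2-SVP.

How often such an estimate holds was counted on some computed cases of the class; for further cases it may hold less often.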